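`N/[CH:1]=[CH:3]\C[C:4](=O)[OH:9]`

Notes to self on a pair that differs in one group. The only change is the substituent on C3: hydrogen in `N/[CH:1]=[CH:3]\C[C:4](=O)[OH:9]`, an amino group in `N/[CH:1]=[C:3](/N)C[C:4](=O)[OH:9]`. Everything else is the same skeleton: an amino-bearing alkene carbon C1, its partner C3, a methylene spacer, and the acid carbon C4 carrying the hydroxyl oxygen O9.

Reading the change off the drawn reaction `N/[CH:1]=[C:3](/N)C[C:4](=O)[OH:9]>>N[CH:1]([OH:9])[C:3]1(N)C[C:4]1=O`: C4-C3 forms and closes a three-membered ring, C1-O9 forms, C4-O9 breaks, and C3-C1 drops to a single bond. The hydroxyl group leaves the acid carbon and ends up on C1. The four reacting atoms C1, C3, C4 and O9 make a ring of four at the transition state. The varied group sits directly on an atom that gains a bond, and that atom is a neighbour of C1.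

Questions to carry along. How high is the barrier, and what does the amino group do to it? Which bond at C3 feels the change? What happens to the charge on C3? Where does the step end?

For the energies, what follows is electronic energy at ωB97M-V/def2-TZVP on geometries from B3LYP-D3(BJ)/def2-SVP in the gas phase wherever nothing else is named, with each barrier counted from the minimum at the reactant end of the path. The calculation gives this effect of the swap: from the hydrogen member to the amino member the barrier in electronic energy above the minimum at the reactant end of the path at ωB97M-V/def2-TZVP//B3LYP-D3(BJ)/def2-SVP in the gas phase goes down by 3.3 kcal/mol, from 82.0 kcal/mol to 78.7 kcal/mol.

Now the two transition states, bond by bond. For the bookkeeping, charges are IAO charges and bond orders are Wiberg bond orders in the IAO basis, at B3LYP-D3(BJ)/def2-SVP. The group stands on C3. The bond to ask about at the start is C4-C3, and the calculation finds that the share of its change in bond order that C4-C3 has made at the transition state of the hydrogen member, 75%, is smaller than that at the transition state of the amino member, 81%.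

How does that bond stand against the other two within each member? In the parent compound, at the transition state of the hydrogen member, C4-C3 is further along than C1-O9, and C4-C3 is further along than C4-O9 at the transition state of the hydrogen member. With the amino group in place, C4-C3 is further along than C1-O9 at the transition state of the amino member, and at the transition state of the amino member, C4-O9 is less advanced than C4-C3.

Next the charge on the substituted carbon itself, where the calculation says that the charge on C3 at the transition state of the hydrogen member, -0.26 e, is more negative than that at the transition state of the amino member, 0.01 e.

What about the remaining bonds and reacting atoms? According to the calculation, the two members are about the same in the share of its change in bond order that C1-O9 has made, the share of its change in bond order that C4-O9 has made, the charge on C4, the charge on O9 and the charge on C1, all at the transition state. As for the place along the path, the transition state is central in both members.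

Where does the step end? The calculation finds that the reaction energy in electronic energy between the minima at the two ends of the path at ωB97M-V/def2-TZVP//B3LYP-D3(BJ)/def2-SVP in the gas phase for the hydrogen member, 44.0 kcal/mol, is higher than that for the amino member, 42.5 kcal/mol.

A check for later on the geometry's own method, each member taken alone. For one the calculation gives an 81.9 kcal/mol barrier in electronic energy above the minimum at the reactant end of the path at B3LYP-D3(BJ)/def2-SVP in the gas phase for the hydrogen member. For the other it gives a 78.7 kcal/mol barrier in electronic energy above the minimum at the reactant end of the path at B3LYP-D3(BJ)/def2-SVP in the gas phase for the amino member.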